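`CO[c:7]1o[cH:3][cH:4][cH:5]1.CCC[CH:1]=[O:9]`

The ring to keep in view holds six reacting atoms: C3, C4, C5 and C7 from the partner that carries the methoxy group, C1 and O9 from the aldehyde. The step as drawn: `CO[c:7]1o[cH:3][cH:4][cH:5]1.CCC[CH:1]=[O:9]>>CCC[C@@H:1]1[C@:7]2(OC)O[C@@H:3]([CH:4]=[CH:5]2)[O:9]1`. The step drawn here, read from left to right, is a hetero-Diels-Alder reaction of a diene with a heterodienophile.

Reading the drawing: C7 carries the methoxy group, and the ring oxygen links C7 to C3, the two ends of the carbon chain C7, C5, C4, C3. On the other partner, C1 carries the propyl group and a double bond to O9. C7-C1 forms and C3-O9 forms, so C7 and C3 become the bridgeheads of the product. C7-C5 drops to a single bond, C4-C3 drops to a single bond, and C1-O9 drops to a single bond. C5-C4 rises to a double bond. The saddle point is the exo one, with propyl as the reference group.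

Open points for me: how high does this saddle point stand above the two separated molecules? How far does that figure move from one kind of energy to the next? And where does the step land?

Convention for everything below: what follows is electronic energy at ωB97M-V/def2-TZVP on geometries from B3LYP-D3(BJ)/def2-SVP in the gas phase, with each barrier counted from the separated molecules, wherever nothing else is named. Start with the bare number: the calculation gives a barrier of 28.9 kcal/mol at ωB97M-V/def2-TZVP//B3LYP-D3(BJ)/def2-SVP in the gas phase, in electronic energy, above the separated molecules. Next kind on the list is zero-point energy, and here the saddle point carries a barrier of 30.4 kcal/mol at ωB97M-V/def2-TZVP//B3LYP-D3(BJ)/def2-SVP in the gas phase, in electronic energy with zero-point energy, above the separated molecules. Enthalpy comes next, with a barrier of 29.7 kcal/mol at ωB97M-V/def2-TZVP//B3LYP-D3(BJ)/def2-SVP in the gas phase, in enthalpy, above the separated molecules. Then the harmonic treatment of free energy, which shows a barrier of 43.7 kcal/mol at ωB97M-V/def2-TZVP//B3LYP-D3(BJ)/def2-SVP in the gas phase, in free energy (harmonic, 1 atm), above the separated molecules.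

Note for later: in the treatment of low modes after Grimme, each vibration's entropy lies between that of a harmonic oscillator and that of a free rotor, the softer the vibration the closer to the rotor, while zero-point energy and enthalpy stay harmonic. With that treatment the same saddle point carries a barrier of 44.2 kcal/mol at ωB97M-V/def2-TZVP//B3LYP-D3(BJ)/def2-SVP in the gas phase, in free energy (low modes after Grimme, 1 atm), above the separated molecules.

The standard state is the last thing to swap. The harmonic treatment on the molar scale shows a barrier of 41.8 kcal/mol at ωB97M-V/def2-TZVP//B3LYP-D3(BJ)/def2-SVP in the gas phase, in free energy (harmonic, 1 M), above the separated molecules. The Grimme treatment on that scale shows a barrier of 42.3 kcal/mol at ωB97M-V/def2-TZVP//B3LYP-D3(BJ)/def2-SVP in the gas phase, in free energy (low modes after Grimme, 1 M), above the separated molecules.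

Now the end of the path. The calculation finds a 12.3 kcal/mol reaction energy at B3LYP-D3(BJ)/def2-SVP in the gas phase, in electronic energy, between the minima at the two ends of the path. The step ends on a 5.6 kcal/mol reaction energy at ωB97M-V/def2-TZVP//B3LYP-D3(BJ)/def2-SVP in the gas phase, in electronic energy, between the minima at the two ends of the path.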